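What sits where, from the drawing: `CC(=O)C[CH2:2][C:8](C)(C)[Se@@:5](C)=[O:1]>>CC(=O)C[CH:2]=[C:8](C)C.C[Se:5][OH:1]`. C8 carries two methyl groups and Se5. Se5 carries a methyl group and O1. Next to C8 stands C2, a methylene holding H2, and one further methylene links C2 to the ketone carbonyl. On the right, C2 and C8 share a double bond, and `C[Se:5][OH:1]` stands apart as its own molecule with the former H2 on O1. The H2-O1 bond forms. The H2-C2 bond breaks, and so does the C8-Se5 bond. C2-C8 rises to a double bond, and Se5-O1 drops to a single bond.

As drawn, from left to right, this step is a selenoxide syn elimination.

How hard should this be from the structures alone? The forecaster reasoned that a long carbon-selenium bond would break easily. The two methyl groups on C8 should weaken that bond as well. The oxygen on selenium should act as a strong base toward H2. The forming alkene would carry three substituents, and that should ease the transition state too. The forecaster judged H2 mildly activated by the ketone. The forecaster concluded that the step should be easy.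

One molecule would become two. The forecaster pictured a carbon-selenium bond and a carbon-hydrogen bond traded for a carbon-carbon pi bond and a strong oxygen-hydrogen bond. The weak carbon-selenium bond and the trisubstituted alkene should make that exchange moderately downhill even in electronic energy.

Convention for these notes: unless something else is named, barriers are counted from the reactant at its lowest located minimum and given in electronic energy, in the gas phase, at ωB97M-V/def2-TZVP//B3LYP-D3(BJ)/def2-SVP. The calculation's starting value is a 25.8 kcal/mol barrier at ωB97M-V/def2-TZVP//B3LYP-D3(BJ)/def2-SVP in the gas phase, in electronic energy, above the reactant at its lowest located minimum. The blind forecast of 18.0 kcal/mol for the barrier in electronic energy above the reactant at its lowest located minimum at ωB97M-V/def2-TZVP//B3LYP-D3(BJ)/def2-SVP in the gas phase turned out 7.8 kcal/mol too low.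

Now up the ladder of energy kinds. The next rung holds a 22.6 kcal/mol barrier at ωB97M-V/def2-TZVP//B3LYP-D3(BJ)/def2-SVP in the gas phase, in electronic energy with zero-point energy, above the reactant at its lowest located minimum. After that comes a 22.4 kcal/mol barrier at ωB97M-V/def2-TZVP//B3LYP-D3(BJ)/def2-SVP in the gas phase, in enthalpy, above the reactant at its lowest located minimum.

The free energy of activation is the free-energy gap between the saddle point and the starting minimum, the quantity that goes into a rate constant.

The plain harmonic treatment gives a 22.9 kcal/mol barrier at ωB97M-V/def2-TZVP//B3LYP-D3(BJ)/def2-SVP in the gas phase, in free energy (harmonic, 1 atm), above the reactant at its lowest located minimum. Its partner at the other standard state is a 22.9 kcal/mol barrier at ωB97M-V/def2-TZVP//B3LYP-D3(BJ)/def2-SVP in the gas phase, in free energy (harmonic, 1 M), above the reactant at its lowest located minimum. Giving the low modes their own treatment yields a 22.6 kcal/mol barrier at ωB97M-V/def2-TZVP//B3LYP-D3(BJ)/def2-SVP in the gas phase, in free energy (low modes after Grimme, 1 atm), above the reactant at its lowest located minimum. At the other standard state, that entry becomes a 22.6 kcal/mol barrier at ωB97M-V/def2-TZVP//B3LYP-D3(BJ)/def2-SVP in the gas phase, in free energy (low modes after Grimme, 1 M), above the reactant at its lowest located minimum.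

The zero of the count is a choice as well. Back in electronic energy, a second starting point gives a 22.6 kcal/mol barrier at ωB97M-V/def2-TZVP//B3LYP-D3(BJ)/def2-SVP in the gas phase, in electronic energy, above the minimum at the reactant end of the path.

Now for where the step leads. First comes a -10.0 kcal/mol reaction energy at B3LYP-D3(BJ)/def2-SVP in the gas phase, in electronic energy, between the minima at the two ends of the path. The path also shows a -8.3 kcal/mol reaction energy at ωB97M-V/def2-TZVP//B3LYP-D3(BJ)/def2-SVP in the gas phase, in electronic energy, between the minima at the two ends of the path. The step ends with a 3.0 kcal/mol reaction energy at ωB97M-V/def2-TZVP//B3LYP-D3(BJ)/def2-SVP in the gas phase, in electronic energy, between the separate, relaxed molecules of the two sides. The blind forecast of -10.0 kcal/mol for the reaction energy in electronic energy between the separate, relaxed molecules of the two sides at ωB97M-V/def2-TZVP//B3LYP-D3(BJ)/def2-SVP in the gas phase turned out 13.0 kcal/mol too low.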